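The forecaster could see the drawn structures, the bonds that change, the level, the medium and the question asked. It could not see a single number from the calculation. These notes start where it started, with the drawing.

The step as drawn: `O=[S:3]1(=O)[CH2:5][CH:8]=[C:1](C2CC2)[C@H:4]1c1ccccc1>>O=[S:3]=O.c1ccc(/[CH:4]=[C:1](\C2CC2)[CH:8]=[CH2:5])cc1`.

The step drawn here, read from left to right, is a cheletropic loss of sulfur dioxide from a 3-sulfolene to a diene.

The reactant is a five-membered ring. Going round it, there is a sulfur bearing two oxygens, a methylene carbon, two alkene carbons and a carbon that carries a phenyl group. In the labels, S3 is bonded to C5 and to C4, the drawn double bond is C8-C1, and the cyclopropyl group sits on C1. Two bonds break: C5-S3 and C4-S3. Sulfur leaves with both its oxygens. C5-C8 rises to a double bond, C1-C4 rises to a double bond, and C8-C1 drops to a single bond. No bond forms between new partners. The phenyl group stays on C4, the cyclopropyl group stays on C1, and C5 ends as the terminal methylene of the diene.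

The forecaster reasoned that the phenyl group on C4 and the cyclopropyl group on C1 would both help C4 as its bond to sulfur lengthened, though it was probably wrong about the cyclopropyl group, which sits on the middle carbon of the C4-C1-C8 allyl unit. It judged that the bare methylene at C5 would get no such help (probably also a mistake, since the cyclopropyl group can reach that end through the C8-C1 double bond). From this it concluded that C4-S3 would be stretched further than C5-S3 at the transition state. For the height of the barrier the forecaster argued from the same groups. It reasoned that phenyl conjugation building in at C4 would bring the barrier below that of a plain cyclic sulfone. It expected the cyclopropyl group on C1 to add a little stabilisation to the forming diene. The forecaster reasoned that the products would lie above the reactant in electronic energy, so the transition state should not be very early. It concluded that the transition state would be central.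

Now to the calculation, geometry first. The path has a single stage. The thing to look at is the stretch of the two bonds to sulfur.

Take the bond to the methylene end. The path opens with a C5-S3 distance of 1.84 Å at the reactant end of the path and arrives at a C5-S3 distance of 2.35 Å at the transition state. The forecast of 2.28 Å for C5-S3 was 0.07 Å too short, which counts as a hit.

Now the bond to the carbon with the phenyl group. Here the optimised structures have a C4-S3 distance of 1.87 Å at the reactant end of the path and a C4-S3 distance of 2.23 Å at the transition state. On this length, the forecast of 2.50 Å for C4-S3 was 0.27 Å too long. C4-S3 at the transition state, 2.23 Å, is shorter than C5-S3, 2.35 Å. The forecast that C4-S3 would be stretched further than C5-S3 does not hold.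

A note for later me: the charges are IAO charges and the bond orders are of Wiberg's kind, in the IAO basis, at B3LYP-D3(BJ)/def2-SVP. Sulfur comes first among the charges. The path opens with S3 with a charge of 1.89 e at the reactant end of the path and arrives at S3 with a charge of 1.52 e at the transition state. For the carbon with the phenyl group, the pair is C4 with a charge of -0.29 e at the reactant end of the path and C4 with a charge of -0.19 e at the transition state. For the methylene end, the pair is C5 with a charge of -0.44 e at the reactant end of the path and C5 with a charge of -0.31 e at the transition state.

On to the bonds themselves. The two bonds to sulfur show a bond order of 0.32 for C5-S3 and a bond order of 0.37 for C4-S3. Inside the carbon chain there are a bond order of 1.40 for C5-C8, a bond order of 1.25 for C1-C4 and a bond order of 1.46 for C8-C1. C5-S3 has made 57% of its change in bond order, and C4-S3 has made 50% of its change in bond order. On average the two breaking bonds stand at 53% of their change in bond order. As to the look of the transition state, the blind forecast that the transition state would be central holds: the transition state is central.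

That leaves the energies. Unless something else is named, an energy here is an electronic energy at ωB97M-V/def2-TZVP on geometries from B3LYP-D3(BJ)/def2-SVP in the gas phase, and a barrier is counted from the minimum at the reactant end of the path. For the whole step the calculation has a reaction energy of 13.7 kcal/mol in electronic energy between the minima at the two ends of the path at ωB97M-V/def2-TZVP//B3LYP-D3(BJ)/def2-SVP in the gas phase. For the climb to the saddle point, the barrier in electronic energy above the minimum at the reactant end of the path in the gas phase, always with the saddle point and the minima on both sides as optimised at B3LYP-D3(BJ)/def2-SVP, comes to 16.9 kcal/mol at B3LYP-D3(BJ)/def2-SVP, 19.3 kcal/mol at B3LYP/6-31G(d), 21.8 kcal/mol at B3LYP-D3(BJ)/def2-TZVP, 28.8 kcal/mol at PBE0-D3(BJ)/def2-TZVP and 30.6 kcal/mol at ωB97M-V/def2-TZVP. The blind forecast of 29.0 kcal/mol for the barrier in electronic energy above the minimum at the reactant end of the path at ωB97M-V/def2-TZVP//B3LYP-D3(BJ)/def2-SVP in the gas phase was 1.6 kcal/mol too low, which counts as a hit.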